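Bonds to make and break, read off `CC[B:3](CC)[C@@H:8]1[CH:7]=[CH:6][CH:2]=[CH:9]1>>CC[B:3](CC)[C@H:7]1[CH:8]=[CH:9][CH:2]=[CH:6]1`: B3-C7 forms, B3-C8 breaks. The step drawn here, read from left to right, is a [1,5]-sigmatropic shift of a boryl group around a cyclopentadiene ring. The molecules on the two sides of this step are the same, though atoms have changed places: the step is degenerate.

Now the drawing itself. B3 carries two ethyl groups and starts out on C8, a ring carbon that also holds one hydrogen. The ring has five carbons, C8, C7, C6, C2 and C9, and C7 is a direct neighbour of C8, so boron passes to the next atom along the ring. The ring's double bonds change places as well. C7-C6 drops to a single bond and C2-C9 drops to a single bond. C8-C9 rises to a double bond and C6-C2 rises to a double bond. On the right-hand side C7 is the ring carbon that holds boron and one hydrogen, and the ring is again made of the same five atoms.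

Two things to pin down for later. How high does the saddle point between these two structures stand? And how much does that number depend on the level it is taken at?

The saddle point and the minima on both sides were optimised at B3LYP-D3(BJ)/def2-SVP. The other two levels are single points on those geometries. Convention for these notes: the level is B3LYP-D3(BJ)/def2-SVP in the gas phase and the energies are given in electronic energy, unless something else is named; a barrier is counted from the reactant at its lowest located minimum.

I note the shifts ahead of the barriers themselves, one level at a time. Start with M06-2X/6-311+G(d,p). Set against B3LYP-D3(BJ)/def2-SVP, M06-2X/6-311+G(d,p)//B3LYP-D3(BJ)/def2-SVP lowers the barrier, counted from the reactant at its lowest located minimum, by 1.3 kcal/mol, both in electronic energy in the gas phase. Then the second single point, at PBE0-D3(BJ)/def2-SVP, where the basis set stays that of the optimisation. Set against B3LYP-D3(BJ)/def2-SVP, PBE0-D3(BJ)/def2-SVP//B3LYP-D3(BJ)/def2-SVP lowers the barrier, counted from the reactant at its lowest located minimum, by 2.7 kcal/mol, both in electronic energy in the gas phase.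

Now the barriers, in that same order, with the geometry's own level at the head. On the geometries optimised at B3LYP-D3(BJ)/def2-SVP, the saddle point's and those of the minima on both sides, the barrier in electronic energy above the reactant at its lowest located minimum in the gas phase comes to 4.0 kcal/mol at B3LYP-D3(BJ)/def2-SVP, 2.7 kcal/mol at M06-2X/6-311+G(d,p) and 1.3 kcal/mol at PBE0-D3(BJ)/def2-SVP.

Finally the energy between the two sides of the step, level by level. The calculation arrives at a reaction energy in electronic energy between the separate, relaxed molecules of the two sides at B3LYP-D3(BJ)/def2-SVP in the gas phase that comes to 0.0 kcal/mol. Next comes a reaction energy in electronic energy between the separate, relaxed molecules of the two sides at M06-2X/6-311+G(d,p)//B3LYP-D3(BJ)/def2-SVP in the gas phase that comes to 0.0 kcal/mol. Then comes a reaction energy in electronic energy between the separate, relaxed molecules of the two sides at PBE0-D3(BJ)/def2-SVP//B3LYP-D3(BJ)/def2-SVP in the gas phase that comes to 0.0 kcal/mol.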